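In `Br[C:5]([CH:2]=[CH2:8])=[CH2:6].COC(=O)[C:3](CO)=[CH2:4]>>COC(=O)[C@:3]1(CO)[CH2:8][CH:2]=[C:5](Br)[CH2:6][CH2:4]1`, the bonds to be made are C8-C3 and C6-C4. The drawing marks none as broken outright: C8-C2 drops to a single bond, C5-C6 drops to a single bond, C3-C4 drops to a single bond, and C2-C5 rises to a double bond. C8-C3 and C6-C4 close a six-membered ring, with bromine on C5 and both the ester group and the hydroxymethyl group on C3. The step drawn here, read from left to right, is a Diels-Alder reaction. The computed transition state is endo, with the ester carbonyl group s-cis to the reacting C3-C4 double bond.

This saddle point is one structure, yet its barrier can be quoted as several numbers. How high is it? In which kind of energy is it stated, and from which starting point is it counted?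

Throughout, unless the sentence names something else, read every energy as electronic energy at ωB97M-V/def2-TZVP on geometries from B3LYP-D3(BJ)/def2-SVP in the gas phase and every barrier as measured from the separated molecules. Read on those terms, the calculation gives the step a barrier of 17.8 kcal/mol at ωB97M-V/def2-TZVP//B3LYP-D3(BJ)/def2-SVP in the gas phase, in electronic energy, above the separated molecules. The kinds of energy form a sequence, and the bare electronic energy is its beginning. Its next member gives a barrier of 19.2 kcal/mol at ωB97M-V/def2-TZVP//B3LYP-D3(BJ)/def2-SVP in the gas phase, in electronic energy with zero-point energy, above the separated molecules. Then comes a barrier of 18.6 kcal/mol at ωB97M-V/def2-TZVP//B3LYP-D3(BJ)/def2-SVP in the gas phase, in enthalpy, above the separated molecules.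

Free energy is the next kind. The free energy of activation is the difference in Gibbs free energy between the saddle point and the state from which the count starts. The harmonic treatment gives a barrier of 32.8 kcal/mol at ωB97M-V/def2-TZVP//B3LYP-D3(BJ)/def2-SVP in the gas phase, in free energy (harmonic, 1 atm), above the separated molecules. For the low modes there is a second treatment, and the saddle point stands at a barrier of 33.5 kcal/mol at ωB97M-V/def2-TZVP//B3LYP-D3(BJ)/def2-SVP in the gas phase, in free energy (low modes after Grimme, 1 atm), above the separated molecules. The standard state is the remaining choice in this sequence. Changing it leaves the same saddle point with a barrier of 30.9 kcal/mol at ωB97M-V/def2-TZVP//B3LYP-D3(BJ)/def2-SVP in the gas phase, in free energy (harmonic, 1 M), above the separated molecules and a barrier of 31.6 kcal/mol at ωB97M-V/def2-TZVP//B3LYP-D3(BJ)/def2-SVP in the gas phase, in free energy (low modes after Grimme, 1 M), above the separated molecules.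

From where is the barrier counted? With two partners a second zero is open, and the step then has a barrier of 19.5 kcal/mol at ωB97M-V/def2-TZVP//B3LYP-D3(BJ)/def2-SVP in the gas phase, in electronic energy, above the complex of the two partners. Its counterpart among the free energies is a barrier of 21.9 kcal/mol at ωB97M-V/def2-TZVP//B3LYP-D3(BJ)/def2-SVP in the gas phase, in free energy (low modes after Grimme, 1 atm), above the complex of the two partners. How far apart do the two zeros lie? Counted from the complex of the two partners the barrier in electronic energy at B3LYP-D3(BJ)/def2-SVP in the gas phase is 4.9 kcal/mol higher than counted from the separated molecules. One caution: in a basis of this size each partner borrows the other's basis functions once the two are close, which lowers the complex and the transition state by a few kcal/mol against the separated molecules (basis-set superposition).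

Where does the step lead once both new bonds stand? The path ends with a reaction energy of -39.8 kcal/mol at ωB97M-V/def2-TZVP//B3LYP-D3(BJ)/def2-SVP in the gas phase, in electronic energy, between the minima at the two ends of the path. The geometry calculation has a reaction energy of -36.8 kcal/mol at B3LYP-D3(BJ)/def2-SVP in the gas phase, in electronic energy, between the minima at the two ends of the path.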